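In `C[C:9](C)=[S+:2][O-:1].C1CC1[C:6]#[CH:5]>>C[C:9]1(C)[S:2][O:1][C:6](C2CC2)=[CH:5]1` I have to make two bonds, C9-C5 and O1-C6. Nothing breaks outright as drawn. C9-S2 drops to a single bond, and the triple bond C5-C6 ends as a double bond.

Now I read the two molecules properly. `C[C:9](C)=[S+:2][O-:1]` has C9 carrying two methyl groups and a double bond to S2. S2 has a formal plus charge, and O1 sits on S2 with a formal minus charge. The two ends of that three-atom unit are C9 and O1. Those ends have to reach across a triple bond. `C1CC1[C:6]#[CH:5]` has two different ends on that triple bond: C5 carries a hydrogen, and C6 carries the cyclopropyl group. That gives me a fork. O1 can go to C6 with C9 going to C5, or the pairing can swap.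

I write the swapped pairing out as well: `C[C:9](C)=[S+:2][O-:1].C1CC1[C:6]#[CH:5]>>C[C:9]1(C)[S:2][O:1][CH:5]=[C:6]1C1CC1`. Here the new bonds are C9-C6 and O1-C5. C9-S2 again drops to a single bond, and C6-C5 again ends as a double bond. The atoms are the same and only the pairing differs. I name each path by its partner for C6, the substituted carbon. The substituted carbon at oxygen path leads to `CC1(C)C=C(C2CC2)OS1`. The substituted carbon at carbon path leads to `CC1(C)SOC=C1C1CC1`. Each product holds a five-membered ring of three carbons, one sulfur and one oxygen, and the formal charges of the drawn starting molecule are gone.

That leaves me three questions. How far apart are the reacting atoms at each transition state? Which path has the lower barrier, and by how much? And what differs between the two saddle points in their charges?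

I fix one convention now: bond orders are Wiberg bond orders in the IAO basis and charges are IAO charges, at B3LYP-D3(BJ)/def2-SVP. In both paths the reacting atoms form a ring of five atoms at the transition state. I take the oxygen pairing of C6 to begin with. The optimised structure has C9-C5 at 2.14 Å and O1-C6 at 2.28 Å at the transition state of the substituted carbon at oxygen path. Now the swapped pairing. Its saddle point has C9-C6 at 2.31 Å and O1-C5 at 2.05 Å at the transition state of the substituted carbon at carbon path. How do the two new bonds of this second saddle point compare in progress? C9-C6 and O1-C5 are about equally far along at the transition state of the substituted carbon at carbon path. And where do the two saddle points stand on their paths? The transition state is early in both paths.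

Geometry is settled, and I move on to the heights. Energies are given in electronic energy at ωB97M-V/def2-TZVP//B3LYP-D3(BJ)/def2-SVP in the gas phase, unless something else is named, and a barrier is counted from the separated molecules. I set the two paths side by side: going from the substituted carbon at oxygen path to the substituted carbon at carbon path raises the barrier in electronic energy above the separated molecules at ωB97M-V/def2-TZVP//B3LYP-D3(BJ)/def2-SVP in the gas phase by 2.2 kcal/mol, from 23.8 kcal/mol to 26.0 kcal/mol. The substituted carbon at oxygen path is favoured over the substituted carbon at carbon path, of the paths computed. I also look at the same pair of saddle points with the energies of the geometry step. The barrier in electronic energy above the separated molecules at B3LYP-D3(BJ)/def2-SVP in the gas phase on the substituted carbon at oxygen path, 14.4 kcal/mol, is lower than that on the substituted carbon at carbon path, 16.1 kcal/mol. Next I turn to the product side of the fork. The reaction energy in electronic energy between the separate, relaxed molecules of the two sides at ωB97M-V/def2-TZVP//B3LYP-D3(BJ)/def2-SVP in the gas phase on the substituted carbon at carbon path, -46.2 kcal/mol, is higher than that on the substituted carbon at oxygen path, -48.8 kcal/mol.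

Now the charges, atom by atom. I begin with the two carbons of the triple bond, where the calculation places -0.27 e on C5 at the transition state of the substituted carbon at oxygen path and 0.05 e on C6. The rival saddle point has -0.09 e on C6 at the transition state of the substituted carbon at carbon path and -0.13 e on C5. I go on to the carbon that carries the two methyl groups. The charge on C9 at the transition state of the substituted carbon at oxygen path, -0.09 e, and that at the transition state of the substituted carbon at carbon path, -0.10 e, are about the same. That leaves the atom with the formal minus charge as drawn. The charge on O1 at the transition state of the substituted carbon at oxygen path, -0.73 e, is more negative than that at the transition state of the substituted carbon at carbon path, -0.69 e. Does the charge on O1 at the transition state go along with the barrier here?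

In this pair the lower barrier in electronic energy above the separated molecules at ωB97M-V/def2-TZVP//B3LYP-D3(BJ)/def2-SVP in the gas phase goes with the more negative charge on O1 at the transition state.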